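`Cl[C:7](=[CH2:5])[CH:6]=[O:1].C1C[CH:2]=[CH:9]O1`

The ring of atoms in which the bonds change runs C5, C7, C6, O1, C2, C9 and back to C5 in the reaction `Cl[C:7](=[CH2:5])[CH:6]=[O:1].C1C[CH:2]=[CH:9]O1>>Cl[C:7]1=[CH:6][O:1][C@H:2]2CCO[C@H:9]2[CH2:5]1`. The step drawn here, read from left to right, is a hetero-Diels-Alder reaction of a heterodiene with an alkene. The heterodiene, `[CH2:5]=[C:7](Cl)[CH:6]=[O:1]`, is an aldehyde whose carbonyl pair C6 and O1 is joined through C7 to the methylene end C5. The alkene, `[CH:2]1=[CH:9]OCC1`, is a five-membered ring with its double bond between C2 and C9. Of these two alkene carbons, C9 bears the ring oxygen, and C2 bears a ring methylene group. The chlorine stands on C7, an inner carbon of the heterodiene, and C6 carries the aldehyde hydrogen. The product side holds one molecule, `Cl[C:7]1=[CH:6][O:1][C@H:2]2CCO[C@H:9]2[CH2:5]1`, a dihydropyran ring fused to a tetrahydrofuran ring along the carbons C2 and C9. Two bonds are new: C5-C9 joins the methylene end to the alkene carbon that bears the ring oxygen, and O1-C2 joins the carbonyl oxygen to the second alkene carbon. The double bonds C5-C7, C6-O1 and C9-C2 each drop to a single bond, and C7-C6 rises to a double bond. C2 and C9 are stereocentres in the product, each drawn with a defined configuration. The geometries, the harmonic frequencies and the energies all come from one level, B3LYP-D3(BJ)/def2-SVP in the gas phase; the class is one in which two molecules become one; for both reaction energies the reactant side's energy is taken off the product side's: a difference between the separate, relaxed molecules of the two sides. For this step the calculation gives a reaction energy of -31.8 kcal/mol in electronic energy and of -26.5 kcal/mol with zero-point energy: its correction is +5.3 kcal/mol. The correction is a change in zero-point energy, the energy that every vibration keeps even at absolute zero: two molecules end as one, so free motion has turned into further vibrations, and the product side holds more zero-point energy. Across all classes, over 22,029 computed steps in which two molecules become one (none larger than 28 non-hydrogen atoms), the corrections have their median at +4.5 kcal/mol; +3.4 kcal/mol to +5.6 kcal/mol holds four in five; a step of an unknown class can go by this: add 4.5 kcal/mol to its electronic reaction energy, give or take 1.1 kcal/mol. That count is mostly of cycloadditions, though, and a whole class of any kind can lie outside its margin. The 174 steps counted for this class have their median correction at +5.3 kcal/mol, and four in five of the corrections lie between +4.9 kcal/mol and +6.0 kcal/mol; the step told here stands inside that range. On a further step of the class the estimate of the reaction energy with zero-point energy is its electronic reaction energy plus 5.3 kcal/mol, give or take 0.7 kcal/mol, that range's farthest reach from its median; the margins told here describe the correction's spread, not the reaction energy's accuracy. On this step the coarser rule gives -27.3 kcal/mol against -26.5 kcal/mol computed: 0.8 kcal/mol apart, inside the coarser rule's margin of 1.1 kcal/mol. The class's rule on this step: -31.8 kcal/mol plus 5.3 kcal/mol gives -26.5 kcal/mol, which is the computed value to the tenth; on this step the class's rule is the closer of the two.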